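`FC(F)(F)c1cccc(/[CH:2]=[S+:6]/[O-:5])c1.FC(F)(F)[C:1]#[CH:9]`

The ring in which the bonds change has five atoms, C2, S6, O5, C9 and C1, and it closes when the two ends of one molecule join the two carbons of a triple bond in another. One reactant, `FC(F)(F)c1cccc(/[CH:2]=[S+:6]/[O-:5])c1`, contains a chain of three atoms: C2 is double-bonded to S6, and S6 carries O5, with a formal positive charge on S6 and a formal negative charge on O5. C2 bears one hydrogen and a phenyl ring, and that ring has a trifluoromethyl group meta to its point of attachment. As drawn, the phenyl ring stands trans to O5 across the carbon-sulfur double bond. The other reactant, `FC(F)(F)[C:1]#[CH:9]`, is trifluoropropyne: C1 and C9 share the triple bond, C1 bears a trifluoromethyl group, and C9 bears a hydrogen.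

Two new bonds close the ring: C2-C1 forms, and O5-C9 forms. C2-S6 drops to a single bond, and C1-C9 drops from a triple to a double bond.

The product, `FC(F)(F)[C:1]1=[CH:9][O:5][S:6][C@@H:2]1c1cccc(C(F)(F)F)c1`, holds a five-membered ring of one sulfur, one oxygen and three carbons, and it carries no formal charges. Going round the ring from C2, the atoms run S6, O5, C9, C1 and back to C2. C2 now has four single bonds, to S6, C1, its hydrogen and the phenyl ring, and it is a stereocentre, drawn in one configuration. The phenyl ring stays on C2, with its trifluoromethyl group still meta. The other trifluoromethyl group stays on C1, which is bonded to C2 and forms one end of the ring's double bond. C9 forms the other end, keeps its hydrogen and is bonded to O5.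

A card of this reaction's class is counted over 49 reactions that we have computed ourselves, each with a path that joins its two ends; each is, as drawn, a 1,3-dipolar cycloaddition of a sulfine (a thiocarbonyl oxide) to an alkyne; all of them are computed here along the path that bonds the substituted carbon of the alkyne to the carbon end of the dipole, and vary in the group trans to the oxygen on the thiocarbonyl S-oxide's hydrogen-bearing carbon and in the group on the triple bond; of this reaction the same holds, and the card was counted without it. A barrier counts from the separated molecules; all energies are electronic, at ωB97M-V/def2-TZVP//B3LYP-D3(BJ)/def2-SVP in the gas phase. The card's median barrier, 16.8 kcal/mol, serves as the estimate for this reaction; eight of ten of the card's barriers lie between 14.8 kcal/mol and 23.4 kcal/mol. The card's test on itself: each member is left out in turn and given the median of the others; the mean absolute error is 2.6 kcal/mol, and 53% of the estimates lie within two kcal/mol. For this reaction the calculation gives a barrier of 14.6 kcal/mol. That lies under the lower end of the span of the card's middle eight tenths. The estimate missed by 2.2 kcal/mol, too high; that is about as large as the card's mean error of 2.6 kcal/mol. At the saddle point, for C2-C1 eight of ten of the card's reactions have 2.29 Å to 2.43 Å; their median, the estimate, is 2.35 Å, and the calculation gives 2.34 Å, 0.01 Å from it; for O5-C9 eight of ten of the card's reactions have 1.92 Å to 2.09 Å; their median, the estimate, is 2.02 Å, and the calculation gives 2.03 Å, 0.01 Å from it. Of the two forming bonds, estimate and calculation have the same one as the longer: C2-C1. The saddle point is early, judged by how far the bond changes have come.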